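The question is which bonds are made and broken in `COc1cccc(/[N:3]=[CH:2]/[O:8][c:5]2ccccc2)c1>>COc1cccc([N:3]([CH:2]=[O:8])[c:5]2ccccc2)c1`, and what is attached to the reacting atoms on each side of the arrow. As drawn, from left to right, this step is a Chapman rearrangement. The bond to be made is C5-N3 and the bond to be broken is C5-O8; in the same step, O8-C2 rises to a double bond and C2-N3 drops to a single bond. The reactant is a neutral molecule with no formal charge, an aryl formimidate. Its reacting atoms form the chain N3, C2, O8, with C5 attached to the oxygen end. C2 is the middle carbon of that chain: it has a double bond to N3, a single bond to O8, and carries one hydrogen. N3 carries the methoxyphenyl ring and has no hydrogen. O8 is a bridging oxygen between C2 and C5. C5 is a carbon of an unsubstituted phenyl ring, and O8 is its one partner outside that ring. The methoxy group stands on the other ring, meta to the ring carbon that bears N3, and none of its atoms is labelled as reacting. O8 and N3 are both bonded to C2 and have no bond to each other, so the phenyl group passes across the chain from the oxygen end to the nitrogen end, and its ring stays intact. Reactant and product are isomers. The product is a formamide in which N3 bears three carbon substituents, namely the formyl carbon C2, the phenyl ring through C5, and the methoxyphenyl ring, and O8 is a carbonyl oxygen bonded to C2 alone. Geometries from B3LYP-D3(BJ)/def2-SVP; on them electronic energies in the gas phase, barriers from the reactant at its lowest located minimum. This step's barrier reads 47.9 kcal/mol at M06-2X/def2-TZVP and 44.4 kcal/mol at ωB97M-V/def2-TZVP, a move by -3.5 kcal/mol. Over 102 steps of the class, computed alike, that change has a median of -3.0 kcal/mol; its middle eight tenths run from -3.7 kcal/mol to -2.7 kcal/mol: this step lies inside that span. A next step of this class computed alike: its barrier at M06-2X/def2-TZVP plus the class's median, give or take 0.7 kcal/mol, is what to expect at ωB97M-V/def2-TZVP: it held in eight of ten or more of these steps. Held against this step: the sum, 44.9 kcal/mol, lies 0.5 kcal/mol from the barrier at ωB97M-V/def2-TZVP, 44.4 kcal/mol: inside the allowance.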